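`c1ccc(S/[CH:1]=[CH:7]/[CH:4]=[CH2:9])cc1.FC[CH:2]=[O:6]`

One group separates the two reactions: where the phenylthio member carries a phenylthio group on C1 of the diene, the hydrogen member carries a hydrogen atom. The phenylthio member is drawn as `c1ccc(S/[CH:1]=[CH:7]/[CH:4]=[CH2:9])cc1.FC[CH:2]=[O:6]>>FC[C@@H:2]1[CH2:9][CH:4]=[CH:7][C@@H:1](Sc2ccccc2)[O:6]1`. The hydrogen member starts from the diene `[CH2:9]=[CH:4][CH:7]=[CH2:1]` and the same aldehyde, `[O:6]=[CH:2]CF`. In each reaction C9-C2 and C1-O6 form, and a ring of six atoms closes through O6. In the drawn product, C4-C7 rises to a double bond and C1-C7, C4-C9 and C2-O6 drop to single bonds. The varied group stands directly on C1, an atom that gains a bond, while C9, at the other end of the diene, carries only hydrogen. What does this one substitution do to the barrier? What happens at each new bond, and what charge sits on O6?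

For the energies that concern us, the setting, unless another is named: electronic energy, ωB97M-V/def2-TZVP//B3LYP-D3(BJ)/def2-SVP, the gas phase, with a barrier measured from the separated molecules. In the calculation, from the hydrogen member to the phenylthio member the barrier in electronic energy above the separated molecules at ωB97M-V/def2-TZVP//B3LYP-D3(BJ)/def2-SVP in the gas phase goes down by 5.0 kcal/mol, from 24.0 kcal/mol to 19.0 kcal/mol.

Now the transition state of each member, where the reacting atoms form a ring of six atoms and the shape is exo. For its description, the bond orders are of Wiberg's kind, in the IAO basis and the charges are IAO charges, at B3LYP-D3(BJ)/def2-SVP. The substituted carbon raises the question of C1-O6, and then of its partner C9-C2. In the phenylthio member, the calculation finds that C9-C2 is further along than C1-O6 at the transition state of the phenylthio member. How evenly do the bonds change in each member? Here, the synchronicity at the transition state of the hydrogen member, 0.86, is larger than that at the transition state of the phenylthio member, 0.58. Several further features can be set side by side: the two members are about the same in the mean share of their change in bond order that the two forming bonds have made, the charge on C9, the charge on C1 and the charge on C2, all at the transition state.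

Where does each reaction end? As computed, the reaction energy in electronic energy between the separate, relaxed molecules of the two sides at ωB97M-V/def2-TZVP//B3LYP-D3(BJ)/def2-SVP in the gas phase for the hydrogen member, -29.8 kcal/mol, is higher than that for the phenylthio member, -31.4 kcal/mol. A second view of the barriers comes from the calculation that supplied the geometries: the barrier in electronic energy above the separated molecules at B3LYP-D3(BJ)/def2-SVP in the gas phase for the phenylthio member, 12.0 kcal/mol, is lower than that for the hydrogen member, 18.1 kcal/mol.

One reacting atom remains, O6, bonded to C2 alone in the aldehyde and to both C2 and C1 in the ring. At the saddle point of each member, the charge on O6 at the transition state of the hydrogen member, -0.45 e, is more positive than that at the transition state of the phenylthio member, -0.52 e. Does the charge on O6 go along with the barrier in this pair?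

In this pair the lower barrier in electronic energy above the separated molecules at ωB97M-V/def2-TZVP//B3LYP-D3(BJ)/def2-SVP in the gas phase goes with the more negative charge on O6 at the transition state.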